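Which bonds have to be made and broken in `C[Si](C)(C)[N:4]=[N+:3]=[N-:6].Cl[C:2]#[CH:9]>>C[Si](C)(C)[n:4]1[n:3][n:6][c:2](Cl)[cH:9]1`?

As drawn, from left to right, this step is a 1,3-dipolar cycloaddition of an azide to an alkyne.

Two bonds form, N4-C9 and N6-C2, and no bond breaks. Three bonds stay in place, and each ends with a reduced bond order: N4-N3, N3-N6 and C9-C2.

What are the two molecules? The one on the left, `C[Si](C)(C)[N:4]=[N+:3]=[N-:6]`, is trimethylsilyl azide. A silicon atom carrying three methyl groups is bonded to N4, and the three nitrogen atoms N4, N3 and N6 make an unbranched chain. That chain is drawn with two double bonds, N4-N3 and N3-N6, a formal positive charge on N3 and a formal negative charge on N6. The one on the right, `Cl[C:2]#[CH:9]`, is chloroacetylene: two carbon atoms joined by a triple bond, with chlorine on C2 and hydrogen on C9.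

Which end meets which? The azide chain offers two ends, N4 and N6, and the alkyne offers two carbon atoms. As drawn, N4, the nitrogen atom that bears the silyl group, is joined to C9, the carbon atom that bears hydrogen. N6, the nitrogen atom with the formal negative charge, is joined to C2, the carbon atom that bears chlorine. N3, the middle atom of the chain, gains no new partner.

What shape do the reacting atoms take at the saddle point? There, N4, N3, N6, C2 and C9 form a ring of five atoms.

What is new in the product? `C[Si](C)(C)[n:4]1[n:3][n:6][c:2](Cl)[cH:9]1` holds a new five-membered ring of three nitrogen atoms and two carbon atoms, drawn with no formal charges. In it N4 bears the silyl group, C2 chlorine and C9 hydrogen, while N3 and N6 bear no substituent.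

Counted from the separated molecules; in this class two molecules meet at the saddle point; all at B3LYP-D3(BJ)/def2-SVP, geometries and harmonic frequencies too, as ideal gases at 298.15 K and 1 atm each. Added here are the changes in zero-point energy and thermal enthalpy and the entropy term, which is minus the temperature times the change in entropy. In electronic energy 18.1 kcal/mol, in free energy 29.0 kcal/mol: this reaction's correction comes to +10.9 kcal/mol. By itself the entropy term is +10.9 kcal/mol: two molecules that moved freely are one unit at the saddle point, and that motion is now vibration. Over 132 counted reactions of the class: a median of +12.4 kcal/mol, +11.5 kcal/mol to +14.1 kcal/mol for four in five; here it lies under that range. A margin of 1.7 kcal/mol around the electronic barrier plus 12.4 kcal/mol took in at least four in five of these reactions: keep it for a further reaction. This reaction's own sum, 30.5 kcal/mol, misses the computed 29.0 kcal/mol by 1.5 kcal/mol: inside the margin; the margin is the longer of that range's two sides from the median, so a reaction beyond the end nearer the median can still lie inside it.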